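In the reactant `CCOC(=O)[C:1]([CH2:8][O:4][CH:3]=[CH2:9])=[CH2:2]`, the ester group sits on C1. C1 is doubly bonded to the methylene end C2 and singly bonded to C8, a methylene carbon that carries O4. O4 in turn carries a vinyl group, joined through C3, with C9 as its methylene end. C2, C3, C8 and C9 bear hydrogens and no other group.

What has to change? The reaction as drawn is `CCOC(=O)[C:1]([CH2:8][O:4][CH:3]=[CH2:9])=[CH2:2]>>CCOC(=O)[C:1](=[CH2:8])[CH2:2][CH2:9][CH:3]=[O:4]`. C9-C2 forms and O4-C8 breaks. C3-O4 rises to a double bond, and so does C8-C1. C9-C3 drops to a single bond, and so does C1-C2. The ester group stays on C1 throughout.

What then separates the two paths? Their bonds are the same, and so the difference lies in the name of each path. On both, the reacting atoms C1, C2, C9, C3, O4 and C8 form a ring of six atoms. On the boat path, these atoms lie at the saddle point roughly as in the boat form of cyclohexane. On the chair path, they lie roughly as in the chair form.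

What should the shape do to the barrier? The forecaster reasoned that the chair would keep the C1-C2 and C9-C3 bonds staggered and apart. It reasoned that the boat would bring them into eclipsed proximity. The forecaster judged that the ester group on C1 would point outward in both shapes and would not strongly discriminate between them. It expected that conjugation of the ester would lower both barriers similarly. The forecaster thought that C9 and C3 would bring no substituent to penalize either shape. The forecaster expected that the chair path would have the lower barrier, and that the ester would not close the gap.

What follows is electronic energy at ωB97M-V/def2-TZVP on geometries from B3LYP-D3(BJ)/def2-SVP in the gas phase wherever nothing else is named, with each barrier counted from the reactant at its lowest located minimum. The blind forecast that the chair path would have the lower barrier holds: the barrier in electronic energy above the reactant at its lowest located minimum at ωB97M-V/def2-TZVP//B3LYP-D3(BJ)/def2-SVP in the gas phase on the boat path, 35.3 kcal/mol, is higher than that on the chair path, 29.7 kcal/mol. On the size of the gap, the blind forecast of 4.0 kcal/mol for the gap by which the chair path would lie below the other, both barriers taken in electronic energy above the reactant at its lowest located minimum at ωB97M-V/def2-TZVP//B3LYP-D3(BJ)/def2-SVP in the gas phase, came out 1.6 kcal/mol too small, which counts as a hit.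

Where does that leave the two paths? In the calculation, the barrier in electronic energy above the reactant at its lowest located minimum at ωB97M-V/def2-TZVP//B3LYP-D3(BJ)/def2-SVP in the gas phase of the chair path lies 5.6 kcal/mol below that of the boat path. The chair path is favoured over the boat path, of the paths computed.

What of the far end of each path? Both paths end in the same product, `C=C(CCC=O)C(=O)OCC`. The reaction energy in electronic energy between the separate, relaxed molecules of the two sides at ωB97M-V/def2-TZVP//B3LYP-D3(BJ)/def2-SVP in the gas phase on the boat path, -18.3 kcal/mol, and that on the chair path, -18.3 kcal/mol, are about the same.

How far has each path come at its transition state? The bond orders are of Wiberg's kind, in the IAO basis and the charges are IAO charges, at B3LYP-D3(BJ)/def2-SVP. The transition state is central in both paths. The two paths are about the same in the mean share of their change in bond order that the two forming and breaking bonds have made, the charge on O4, the charge on C8 and the charge on C2, all at the transition state.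

What differs between the two saddle points? The boat transition state has a synchronicity of 0.85 at the boat transition state, and the chair transition state has a synchronicity of 0.90 at the chair transition state. The charge on C9 is the remaining question at these two structures. The charge on C9 at the chair transition state, -0.31 e, is more positive than that at the boat transition state, -0.34 e.

And at the level that supplied the geometries? The barrier in electronic energy above the reactant at its lowest located minimum at B3LYP-D3(BJ)/def2-SVP in the gas phase on the chair path, 26.2 kcal/mol, is lower than that on the boat path, 30.8 kcal/mol.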